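Which bonds have to be made and broken, by atom label, in `COC/[CH:5]=[CH:6]/[CH:9]=[CH:2]\[CH:7]=[C:8]=O>>COC[C@H:5]1[CH:6]=[CH:9][CH:2]=[CH:7][C:8]1=O`?

As drawn, from left to right, this step is a six-electron ring closure of a dienylketene to a cyclohexa-2,4-dienone.

Take the new bond and work outward from it. C8-C5 forms, and it is the only connection between two atoms that the product has and the reactant lacks. No bond breaks outright; the remaining changes are changes of bond order along the chain.

On the left stands an open chain. One end of it is a ketene, with C8 as its central carbon. The other end is C5, a doubly bonded carbon that carries a methoxymethyl group. The chain holds two further double bonds: across C5-C6 it is drawn trans, across C2-C9 cis.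

On the right stands a six-membered ring ketone with its carbonyl at C8. Walk along the ring from the new bond: C6-C5 drops to a single bond, C9-C6 rises to a double bond, C2-C9 drops to a single bond, C7-C2 rises to a double bond, and C8-C7 drops to a single bond. C5 is now a saturated ring carbon and a stereocentre, drawn with one definite configuration, where the reactant has none.

The class is one in which one molecule becomes another; energies, geometries and harmonic frequencies alike come from B3LYP-D3(BJ)/def2-SVP, gas phase; each reaction energy is the difference between the reactant and the product, each at its lowest located minimum: what the product side has, less what the reactant side has; free energies are for ideal gases at 298.15 K, each species at 1 atm. The electronic reaction energy of this step, -24.5 kcal/mol, becomes -20.0 kcal/mol in free energy: the correction amounts to +4.5 kcal/mol. The correction splits into +1.3 kcal/mol from zero-point energy and thermal enthalpy and +3.2 kcal/mol from the entropy term. Taking every class together, over 14,077 computed steps in which one molecule becomes another, none larger than 26 non-hydrogen atoms, the median of the corrections is 0.0 kcal/mol and four in five fall between -1.7 kcal/mol and +2.8 kcal/mol; so a step of no known class is estimated by its electronic reaction energy unchanged, with 2.8 kcal/mol as the margin. For the 127 steps counted in this class alone the correction has a median of +3.4 kcal/mol and spans +2.6 kcal/mol to +4.3 kcal/mol in four cases of five; the step told here stands over that range. The reaction energy in free energy of a further step of this class is estimated by its electronic reaction energy plus 3.4 kcal/mol, the margin being 0.9 kcal/mol, that range's farthest reach from its median; it is the correction's spread that the margin measures: how accurate the reaction energy is at this level is another matter. Here the rule by the count of molecules leaves -24.5 kcal/mol as it stands, and the calculation gives -20.0 kcal/mol: a gap of 4.5 kcal/mol, outside that rule's margin of 2.8 kcal/mol. The class's rule, worked likewise: -24.5 kcal/mol plus 3.4 kcal/mol gives -21.1 kcal/mol, 1.1 kcal/mol from the computed -20.0 kcal/mol, outside the class's margin of 0.9 kcal/mol; the nearer estimate is the class's.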